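Which bonds have to be made and broken in `C/[CH:7]=[C:6](\O)[N:4](N)[CH:8]=O>>C[CH:7]([CH:8]=O)/[C:6](O)=[N:4]/N`? C8-C7 forms and N4-C8 breaks. A carbon-carbon bond forms, a carbon-nitrogen bond breaks, a carbon-nitrogen single bond becomes a double bond and a carbon-carbon double bond becomes a single bond: this pattern the step shares with the other members of its class, steps that start from one molecule, all from two public data sets, all recomputed at one level. In the steps of one class the same bonds change and the same ones share an atom; the members have at most 10 non-hydrogen atoms.

What does the reactant carry at its reacting atoms? It is an open-chain enol, built on the double bond between C6 and C7. C7 bears a methyl group and one hydrogen. C6 bears a hydroxyl group and is also bonded to N4. N4 has three neighbours: C6, the nitrogen of an amino group, and C8. C8 is the carbon of a formyl group, with its own hydrogen and a double bond to oxygen.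

How are the reacting atoms connected in the step? The formyl group is attached through C8 in both molecules: to N4 in the reactant, to C7 in the product. The other two changes lie between the same atoms: N4-C6 rises to a double bond and C6-C7 drops to a single bond. At the saddle point the reacting atoms N4, C6, C7 and C8 form a ring of four atoms.

What is new in the product? C7 is a saturated carbon, with single bonds to the methyl group, one hydrogen, the formyl group and C6. C6 bears the hydroxyl group and a double bond to nitrogen. N4 bears the amino group and has C6 as its one carbon neighbour.

In this class one molecule passes through the saddle point; its barriers here are measured from the minimum at the reactant end of the path, at B3LYP-D3(BJ)/def2-SVP, on that level's own geometries and harmonic frequencies, the gas ideal at 1 atm, 298.15 K. A Gibbs free energy of activation adds to the electronic barrier the changes in zero-point energy, thermal enthalpy and, times minus the temperature, entropy. This step's barrier goes from 44.2 kcal/mol in electronic energy to 43.3 kcal/mol in free energy: by -0.9 kcal/mol. -1.7 kcal/mol is the median correction over 194 of the class's steps, and -3.4 kcal/mol to -0.6 kcal/mol holds four in five of them; the step told here lies inside that range. To estimate a further step of this class, take 1.7 kcal/mol off its electronic barrier and expect to be within 1.7 kcal/mol, as for at least four in five counted steps. For this step the median correction gives 42.5 kcal/mol, the computed barrier 43.3 kcal/mol: a gap of 0.8 kcal/mol, inside the margin.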